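The problem as it is set: take the single step `C=[C:9](C)[CH:3](N)[C:1](N)=[C:6]=O>>C=[C:9](C)[C:6](=O)/[C:1](N)=[CH:3]/N`. How high is the barrier, and where does the transition state stand between the two sides? The convention is this: unless something else is named, an energy here is an electronic energy at B3LYP-D3/TZVP in the gas phase, and a barrier is counted from the reactant as the data set optimised it on its own. The RGD1 data set gives the energies, at B3LYP-D3/TZVP; ours, on the set's geometries, are the bond orders and charges, at B3LYP-D3(BJ)/def2-SVP; the set assigned the saddle point to this reaction with a trained classifier, and it reports no path followed from it at a DFT level. The data set lists this step in the opposite direction: the side told here as the reactant is the one that it lists as the product, and the barrier told here is counted from the data set's own energies of the saddle point and of that side.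

What has to be known first is which bonds change, and the drawn structures answer that. In the reactant `C=[C:9](C)[CH:3](N)[C:1](N)=[C:6]=O`, C9 is the central carbon of an isopropenyl group and is bonded to C3, a saturated carbon that bears an amino group. C3 is bonded to C1, which bears the second amino group and is doubly bonded to the ketene carbon C6. In the product `C=[C:9](C)[C:6](=O)/[C:1](N)=[CH:3]/N`, C9 is bonded to C6, which is now a ketone carbon. So C9-C3 breaks and C6-C9 forms. C6-C1 drops to a single bond, and C1-C3 rises to a double bond. The four reacting atoms C9, C3, C1 and C6 form a ring of four at the saddle point.

What kind of transition state would one picture before any number is seen? The forecaster reasoned that a carbon group shifting between the two ends of a three-carbon unit would be bonded only partially to each end. It expected both partial bonds to be stretched beyond a normal single bond, and it guessed that C6-C9 would be the longer of the two. On cost, the forecaster judged that such a four-membered arrangement should be expensive. It thought that the ketene carbon as acceptor, the migrating group's own double bond and a stabilised conjugated product should soften the cost somewhat.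

Now the questions one by one. How long are the two partial bonds? For this saddle point the calculation gives C9-C3 at 1.98 Å and C6-C9 at 1.85 Å at the transition state. The guess that C6-C9 would be the longer of the two did not hold. On the breaking bond: the forecast of 2.08 Å for C9-C3 was 0.10 Å too long, which counts as a hit. On the forming bond: the forecast of 2.18 Å for C6-C9 was 0.33 Å too long.

Distances alone do not say how much bonding is present, and a second measure is needed: by bond order is meant the Wiberg bond order in the IAO basis, by charge the IAO charge, at B3LYP-D3(BJ)/def2-SVP on the data set's geometries. The calculation gives a C9-C3 bond order of 0.47 at the transition state and a C6-C9 bond order of 0.50. What of the two bonds that only change order? There the calculation gives a C6-C1 bond order of 1.47 and a C1-C3 bond order of 1.02. On how far the change has come: on average the two forming and breaking bonds stand at 52% of their change in bond order. On the position asked for: the transition state is central.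

How high, then, is the climb? The calculation gives a barrier of 42.1 kcal/mol in electronic energy at B3LYP-D3/TZVP in the gas phase (above the reactant as the data set optimised it on its own). On that number: the blind forecast of 37.0 kcal/mol for the barrier in electronic energy at B3LYP-D3/TZVP in the gas phase (above the reactant as the data set optimised it on its own) was 5.1 kcal/mol too low.

One thing remains to be known, namely how the two sides stand to each other. The calculation gives a reaction energy in electronic energy at B3LYP-D3/TZVP in the gas phase (between the molecules of the two sides, each as the data set optimised it on its own) that comes to -25.8 kcal/mol. For the way back it gives a reverse barrier of 67.9 kcal/mol in electronic energy at B3LYP-D3/TZVP in the gas phase (above the product as the data set optimised it on its own).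

The answer: a barrier of 42.1 kcal/mol in electronic energy at B3LYP-D3/TZVP in the gas phase (above the reactant as the data set optimised it on its own); a central transition state.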